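What happens in the step `C=[C:9](C/[C:8](N)=[CH:3]/N)[OH:5]>>C=[C:9]1C[C:8]1(N)[CH:3](N)[OH:5]`, and how high is its barrier?

Good question, so let us read the drawing slowly. In the reactant, C9 carries the hydroxyl oxygen O5 and a methylene end, and a methylene bridge joins it to C8. C8 carries an amino group and is double-bonded to C3, which carries a second amino group. In the product, C9 and C8 are bonded to each other and share a three-membered ring with that bridge carbon. O5 now stands on C3, beside its amino group. So C9-C8 forms, C3-O5 forms and C9-O5 breaks, and C8-C3 drops to a single bond. The reacting atoms make a ring of four atoms at the transition state.

Before any numbers, it helps to reason from the drawing alone. From the structures one would expect C8 to push its pi density toward C9 and the positive charge to land on C3, where the amino group should hold it. The forecaster reasoned that this charge would make O5 willing to leave C9, and that C9-C8 would begin to form ahead of that departure. The oxygen should then swing over to C3 as the final event. The forecaster concluded that the path would run in two stages through one saddle: ring closure with ionization, then recombination of the oxygen. The forecaster judged that breaking and forming would be comparably advanced at the saddle, so that its position would be central. The forecaster reasoned that losing the bond at C9, closing a three-membered ring and separating charge would each add to the barrier, and that the push from the amino-substituted alkene would offset part of this.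

Now the calculation. What follows is electronic energy at B3LYP-D3(BJ)/def2-SVP in the gas phase wherever nothing else is named, with each barrier counted from the minimum at the reactant end of the path. By bond order is meant the Wiberg bond order in the IAO basis, by charge the IAO charge. For C9-C8 and the two bonds to O5, at 25% of the stretch of the path in which the bonds change the electronic energy at B3LYP-D3(BJ)/def2-SVP in the gas phase is 46.7 kcal/mol above the minimum at the reactant end of the path, with C9-C8 at 1.87 Å (bond order 0.28), C3-O5 at 2.26 Å (0.05), C9-O5 at 1.44 Å (0.94).

Where does the transition state lie? The transition state comes at 58% of the stretch of the path in which the bonds change. The blind forecast that the transition state would be central holds: judged by how far the bond changes have come, the transition state is central.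

How high does the path go? The calculation gives an 80.2 kcal/mol barrier in electronic energy above the minimum at the reactant end of the path at B3LYP-D3(BJ)/def2-SVP in the gas phase. Beside it stands an 81.4 kcal/mol barrier in electronic energy above the minimum at the reactant end of the path at ωB97M-V/def2-TZVP//B3LYP-D3(BJ)/def2-SVP in the gas phase. On the height, the blind forecast of 48.0 kcal/mol for the barrier in electronic energy above the minimum at the reactant end of the path at B3LYP-D3(BJ)/def2-SVP in the gas phase came out 32.2 kcal/mol too low.

Do the bonds change together or one after the other? Along the path C3-O5 lags behind C9-C8. In numbers, C9-C8 is half changed at 37% of the stretch of the path in which the bonds change, C9-O5 is half changed at 56% of that stretch, and C3-O5 is half changed at 65% of that stretch. For the sequence at C9, the blind forecast that C9-C8 would change before C9-O5 along the path holds: along the path C9-O5 lags behind C9-C8. The forecast that the path would run in two stages does not hold: along the path the bonds change in one stage.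

Now return to O5 between C9 and C3 at the saddle point, where at 58% of the stretch of the path in which the bonds change the electronic energy at B3LYP-D3(BJ)/def2-SVP in the gas phase is 80.2 kcal/mol above the minimum at the reactant end of the path, with C9-C8 at 1.57 Å (bond order 0.79), C3-O5 at 1.98 Å (0.35), C9-O5 at 1.75 Å (0.50). The point at 58% of that stretch is not the path's end: its energy stands 52.8 kcal/mol above the minimum at the product end of the path. The step carries a reaction energy of 27.4 kcal/mol in electronic energy between the minima at the two ends of the path at B3LYP-D3(BJ)/def2-SVP in the gas phase.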